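Bonds to account for in `CO[Si:5]C.c1ccc([SiH3:6])cc1>>CO[Si@@H:5](C)[SiH2:6]c1ccccc1`: Si5-Si6 forms, Si5-H6 forms, Si6-H6 breaks. As drawn, from left to right, this step is an insertion of a silylene into the Si-H bond of a hydrosilane. Partner A is `CO[Si:5]C`, which bears Si5, and partner B is `[SiH3:6]c1ccccc1`, which bears H6 and Si6.

Now the atoms around the reacting centres. Si5 carries a methoxy group and a methyl group, and those are its only two substituents as drawn. Si6 carries a phenyl ring, two further hydrogens and H6. In the product, Si5 holds four substituents: the methoxy group, the methyl group, the former H6 and Si6. Si6 keeps its phenyl ring and its two other hydrogens, so H6 is the only hydrogen that changes partner. Si5 is also drawn with a defined configuration in the product.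

Open questions for this step. Is there an intermediate between the two ends, or does a single saddle point carry all three bond changes? How long are the three bonds at that saddle point, and how far has each one come? Which partner gives electrons? How high is the barrier, and where does the step end?

On the path itself: the path runs in one stage, and the saddle point is central. The optimised saddle point shows lengths of 2.40 Å for Si5-Si6 and 1.78 Å for Si5-H6 and 1.70 Å for Si6-H6 at the transition state. Set beside that, the ends of the path have an Si6-H6 distance of 1.50 Å at the reactant end of the path, an Si5-Si6 distance of 2.36 Å at the product end of the path and an Si5-H6 distance of 1.50 Å.

How far has each bond come? Note that the bond orders are of Wiberg's kind, in the IAO basis and the charges are IAO charges, at B3LYP-D3(BJ)/def2-SVP. The saddle point carries a bond order of 0.66 for Si5-Si6 at the transition state, a bond order of 0.49 for Si5-H6 and a bond order of 0.42 for Si6-H6. In terms of progress, Si5-Si6 stands at 71% of its change in bond order, Si5-H6 stands at 53% of its change in bond order, and Si6-H6 stands at 54% of its change in bond order. At the transition state, Si5-Si6 is further along than Si5-H6, and Si5-Si6 is further along than Si6-H6 at the transition state. Over the whole set, the three forming and breaking bonds have made 59% of their change in bond order on average at the transition state.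

Which partner gives electrons? Partner A has a charge of 0.60 e on Si5 at the reactant end of the path, set against a charge of 0.64 e on Si5 at the transition state. Partner B has a charge of 0.63 e on Si6 at the reactant end of the path, set against a charge of 0.59 e on Si6 at the transition state. The migrating hydrogen has a charge of -0.13 e on H6 at the reactant end of the path, set against a charge of -0.10 e on H6 at the transition state.

What moves along the reaction coordinate? The saddle point has a single imaginary frequency of 334i cm-1. In that motion, Si5-H6 makes up 50% of the stretching of the three forming and breaking bonds in the imaginary mode, Si6-H6 makes up 39% of the stretching of the three forming and breaking bonds in the imaginary mode, and Si5-Si6 makes up 12% of the stretching of the three forming and breaking bonds in the imaginary mode.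

Now the energies. Here the level is ωB97M-V/def2-TZVP//B3LYP-D3(BJ)/def2-SVP in the gas phase, energies are told in enthalpy and a barrier is measured from the complex of the two partners, save where something else is named. The step has to clear a 9.9 kcal/mol barrier at ωB97M-V/def2-TZVP//B3LYP-D3(BJ)/def2-SVP in the gas phase, in enthalpy, above the complex of the two partners. Does a continuum of acetonitrile change that picture? In the calculation, the barrier, counted from the complex of the two partners, moves by 0.6 kcal/mol on the way from the gas phase into the SMD (solvation model based on density) continuum model of acetonitrile, at B3LYP-D3(BJ)/def2-SVP, in electronic energy: the two values count as about the same. The step ends with a -33.6 kcal/mol reaction energy at ωB97M-V/def2-TZVP//B3LYP-D3(BJ)/def2-SVP in the gas phase, in enthalpy, between the minima at the two ends of the path.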